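In `O(C(=O)c1c2c(oc1C(C)C)[n:8]cc(c2)SCCC)CC.C[CH2:6][Br:1]>>CCCSc1cc2c(C(=O)OCC)c(C(C)C)oc2[n+:8]([CH2:6]C)c1.[Br-:1]`, the bond N8-C6 forms and the bond C6-Br1 breaks. The step is a halide displacement at carbon by the ring nitrogen of a pyridine-type heteroarene. N8 is the ring nitrogen of the substrate, bonded to two ring carbons in the reactant; C6 is the methylene carbon of the bromoethane, bonded to Br1. In the product N8 carries the ethyl group and a formal positive charge, and Br1 stands alone as bromide. Two neutral molecules stand on the left, a cation and an anion on the right.

This step has one saddle point, and its barrier can be quoted as several numbers. How high is it in bare electronic energy? Where does it stand in free energy? And from which of two zeros is it counted?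

The zero is the isolated molecules, in gas-phase electronic energy, if nothing else is said. Behind energies and geometries stands OrbMol v2 (a neural network potential). The calculation assigns the step a barrier of 32.3 kcal/mol above the separated molecules, in electronic energy. The barrier is that of a single initial conformer.

Next comes the kind of energy. In the treatment of low modes after Grimme, each vibration's entropy lies between that of a harmonic oscillator and that of a free rotor, and the softer the vibration, the closer it comes to the rotor, while zero-point energy and enthalpy stay harmonic. Free energy (298 K and 1 atm, low modes treated after Grimme) instead of electronic energy raises the barrier counted from the isolated molecules by 13.0 kcal/mol. The step then carries a barrier of 45.3 kcal/mol above the separated molecules, in free energy.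

Now the count itself. The two partners offer a second zero for the same saddle point. This zero gives the step a barrier of 39.7 kcal/mol above the partners' complex, in electronic energy. From the complex of the two partners the electronic barrier is 7.4 kcal/mol higher than from the separated molecules. Beside these numbers stands a barrier of 39.6 kcal/mol above the partners' complex, in free energy. The potential aims to copy ωB97M-V/def2-TZVPD.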